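The forecaster could see the drawn structures, the list of bonds that change, the method and the medium; no energy, length or charge was available to it. The reactant `C[O:7][CH:1](N)/[CH:9]=[CH:5]\C` carries a methoxy group and an amino group on C1, and C1 is joined through C9 to C5, which bears a methyl group. In the product `C[O:7][CH:5](C)/[CH:9]=[CH:1]/N` the methoxy oxygen sits on C5. The whole step reads `C[O:7][CH:1](N)/[CH:9]=[CH:5]\C>>C[O:7][CH:5](C)/[CH:9]=[CH:1]/N`. C1-O7 breaks and C5-O7 forms. C9-C5 drops to a single bond, and C1-C9 rises to a double bond. The oxygen thus travels from one end of a three-carbon unit to the other, and the reacting atoms C1, C9, C5 and O7 close a ring of four atoms at the transition state.

The forecaster pictured the oxygen bridging the two ends of the three-carbon unit. It reasoned that the carbons would share positive character, and that the oxygen would carry partial negative charge. The amino group on C1 was expected to support the positive character that would develop there as the bond to oxygen loosens. The methyl group on C5 was thought to be the weaker support, so the forecaster reasoned that the charge would sit chiefly at C1. The oxygen should then be reluctant to commit to C5, and the new bond should arise only by close approach at a late point of the path. The forecaster concluded that the transition state would lie past the midpoint, and that the forming bond would be the shorter of the two there. For the barrier, the forecaster argued that nitrogen and oxygen on the same carbon would stabilise the reactant, which it thought would add to the cost of disturbing it. The forecaster judged that the product would be of comparable stability, and it reasoned that the climb should be demanding yet passable.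

The geometry comes before the energy. The breaking bond starts with C1-O7 at 1.43 Å at the reactant end of the path. In the optimised saddle point the same bond appears as C1-O7 at 2.32 Å at the transition state. On this distance, the forecast of 2.30 Å for C1-O7 was 0.02 Å too short, which counts as a hit. The other contact of the oxygen is C5-O7 at 2.29 Å, to be set beside C5-O7 at 1.42 Å at the product end of the path. The blind forecast of 2.10 Å for C5-O7 at the transition state was 0.19 Å too short. The saddle point is marked by a single imaginary frequency of 247i cm-1, and of the stretching of the two forming and breaking bonds in the imaginary mode, C5-O7 makes up 80%.

How far each bond has come is a matter of bond orders, and the charges are IAO charges and the bond orders are of Wiberg's kind, in the IAO basis, at B3LYP-D3(BJ)/def2-SVP. The oxygen is tied to the carbon chain through C1-O7 with a bond order of 0.25 at the transition state and C5-O7 with a bond order of 0.27. Within the chain the calculation finds C9-C5 with a bond order of 1.54 and C1-C9 with a bond order of 1.32. Expressed as progress, C1-O7 stands at 73% of its change in bond order, whereas C5-O7 stands at 28% of its change in bond order. Over both bonds, on average the two forming and breaking bonds stand at 51% of their change in bond order. Regarding the place of the saddle point on the path, the blind forecast that the transition state would be late does not hold: the saddle point is central. The oxygen bears a charge of -0.41 e on O7 at the reactant end of the path and a charge of -0.63 e on O7 at the transition state.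

The remaining question is the height of the climb. For the energies, what follows is electronic energy at M06-2X/def2-TZVP on geometries from B3LYP-D3(BJ)/def2-SVP in the gas phase wherever nothing else is named, with each barrier counted from the minimum at the reactant end of the path. The two ends of the path are separated by a -1.1 kcal/mol reaction energy in electronic energy between the minima at the two ends of the path at M06-2X/def2-TZVP//B3LYP-D3(BJ)/def2-SVP in the gas phase. Between them stands a 59.4 kcal/mol barrier in electronic energy above the minimum at the reactant end of the path at M06-2X/def2-TZVP//B3LYP-D3(BJ)/def2-SVP in the gas phase. As to that height, the blind forecast of 32.0 kcal/mol for the barrier in electronic energy above the minimum at the reactant end of the path at M06-2X/def2-TZVP//B3LYP-D3(BJ)/def2-SVP in the gas phase was 27.4 kcal/mol too low.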